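`C[C@H:5](c1c(F)c(F)c(F)c(F)c1F)/[CH:1]=[CH:3]\[CH:2]=[CH2:6]`

The bonds that have to change are H5-C5 and H5-C6, in the step `C[C@H:5](c1c(F)c(F)c(F)c(F)c1F)/[CH:1]=[CH:3]\[CH:2]=[CH2:6]>>C/[C:5](c1c(F)c(F)c(F)c(F)c1F)=[CH:1]/[CH:3]=[CH:2]\[CH3:6]`. H5-C5 breaks and H5-C6 forms. C5 carries H5, a methyl group, a ring with five fluorine atoms and the chain, which runs through C1, C3 and C2 to C6, its methylene end. In the reactant, the double bonds of that chain stand at C1-C3 and C2-C6. Across the step, C1-C3 drops to a single bond, C2-C6 drops to a single bond, C5-C1 rises to a double bond and C3-C2 rises to a double bond. C6 ends up in a new methyl group, and C5 ends up as a carbon of a double bond. The step drawn here, read from left to right, is a [1,5]-sigmatropic hydrogen shift.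

How high does the saddle point of this step stand? A height needs a convention, and here it is this: unless something else is named, an energy here is an electronic energy at ωB97M-V/def2-TZVP on geometries from B3LYP-D3(BJ)/def2-SVP in the gas phase and a barrier is counted from the reactant at its lowest located minimum. For this step the calculation gives a 39.8 kcal/mol barrier at ωB97M-V/def2-TZVP//B3LYP-D3(BJ)/def2-SVP in the gas phase, in electronic energy, above the reactant at its lowest located minimum.

From which point can the count begin? The minimum at the reactant end of the path is a starting point of its own. From there, the same saddle point presents a 37.0 kcal/mol barrier at ωB97M-V/def2-TZVP//B3LYP-D3(BJ)/def2-SVP in the gas phase, in electronic energy, above the minimum at the reactant end of the path.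

What becomes of the number when the geometries stay and the level of theory changes? One set of structures, the saddle point and the minima on both sides as optimised at B3LYP-D3(BJ)/def2-SVP, gives a barrier in electronic energy above the reactant at its lowest located minimum in the gas phase of 36.0 kcal/mol at B3LYP-D3(BJ)/def2-SVP, 39.3 kcal/mol at B3LYP/6-31G(d), 39.0 kcal/mol at M06-2X/6-31G(d), 33.7 kcal/mol at PBE0-D3(BJ)/def2-SVP and 39.8 kcal/mol at ωB97M-V/def2-TZVP.

How far does each level stand from the level of the geometries? Take them one at a time. For the first of them, from B3LYP-D3(BJ)/def2-SVP to B3LYP/6-31G(d)//B3LYP-D3(BJ)/def2-SVP the barrier, counted from the reactant at its lowest located minimum, rises by 3.3 kcal/mol; both barriers are in electronic energy in the gas phase. For the next, from B3LYP-D3(BJ)/def2-SVP to M06-2X/6-31G(d)//B3LYP-D3(BJ)/def2-SVP the barrier, counted from the reactant at its lowest located minimum, rises by 3.0 kcal/mol; both barriers are in electronic energy in the gas phase. For the third, from B3LYP-D3(BJ)/def2-SVP to PBE0-D3(BJ)/def2-SVP//B3LYP-D3(BJ)/def2-SVP the barrier, counted from the reactant at its lowest located minimum, falls by 2.3 kcal/mol; both barriers are in electronic energy in the gas phase.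

Does a surrounding continuum move the barrier? Two solvents, each in two continuum models, answer that. With the first solvent, at B3LYP-D3(BJ)/def2-SVP, in electronic energy, a conductor-like polarizable continuum model of acetonitrile in place of the gas phase moves the barrier, counted from the reactant at its lowest located minimum, by 0.1 kcal/mol: the two values count as about the same. In its second model, at B3LYP-D3(BJ)/def2-SVP, in electronic energy, the SMD (solvation model based on density) continuum model of acetonitrile in place of the gas phase moves the barrier, counted from the reactant at its lowest located minimum, by 0.0 kcal/mol: the two values count as about the same. Turning to the other solvent, at B3LYP-D3(BJ)/def2-SVP, in electronic energy, a conductor-like polarizable continuum model of toluene in place of the gas phase moves the barrier, counted from the reactant at its lowest located minimum, by 0.1 kcal/mol: the two values count as about the same. In the second model of that solvent, at B3LYP-D3(BJ)/def2-SVP, in electronic energy, the SMD (solvation model based on density) continuum model of toluene in place of the gas phase moves the barrier, counted from the reactant at its lowest located minimum, by 0.0 kcal/mol: the two values count as about the same.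

Where does the step lead, once the hydrogen has arrived on the methylene end and the chain has its new double bonds?

The step has a reaction energy of -6.8 kcal/mol at B3LYP-D3(BJ)/def2-SVP in the gas phase, in electronic energy, between the minima at the two ends of the path.

It also shows a reaction energy of -6.1 kcal/mol at ωB97M-V/def2-TZVP//B3LYP-D3(BJ)/def2-SVP in the gas phase, in electronic energy, between the minima at the two ends of the path.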